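Problem. Take the rearrangement `C[C:9](=O)[CH2:5][C@H:1](N)[CH:3]=O>>C[C:9](=O)[C@H:1](N)[CH2:5][CH:3]=O`. How high is the barrier of this single step, and where along the way from reactant to product does the transition state lie? The convention for the answer is this: unless something else is named, an energy here is an electronic energy at M06-2X/def2-TZVP on geometries from B3LYP-D3(BJ)/def2-SVP in the gas phase, and a barrier is counted from the minimum at the reactant end of the path.

Solution. Start from the drawing. C1 carries the amino group and the formyl carbon C3, and its neighbour C5 carries the acetyl carbon C9. In the product the two acyl groups have swapped places. C1-C9 forms and C5-C3 forms, while C1-C3 breaks and C5-C9 breaks. The four reacting atoms make a ring of four at the saddle point.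

What would one expect from the structures alone? The forecaster reasoned that a four-centre exchange of two single bonds should be electronically unfavourable. It reasoned that two migrating carbons would offer no cheap bridge to carry the cyclic array. The acyl groups and the amino group were expected to help only slightly. The forecaster judged that reactant and product should lie close in energy, so that no pull from the product would ease the climb. A very costly step was therefore expected. For the geometry, both breaking bonds were expected to be stretched well beyond an ordinary single bond without being severed, and the acetyl side was expected to be somewhat the longer one.

Now the height of the climb. The calculation finds a barrier of 97.3 kcal/mol in electronic energy above the minimum at the reactant end of the path at M06-2X/def2-TZVP//B3LYP-D3(BJ)/def2-SVP in the gas phase. Against that figure, the blind forecast of 72.0 kcal/mol for the barrier in electronic energy above the minimum at the reactant end of the path at M06-2X/def2-TZVP//B3LYP-D3(BJ)/def2-SVP in the gas phase came out 25.3 kcal/mol too low. The two ends of the path are separated by a reaction energy of 0.3 kcal/mol in electronic energy between the minima at the two ends of the path at M06-2X/def2-TZVP//B3LYP-D3(BJ)/def2-SVP in the gas phase.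

Next the geometry of the four-atom ring. The optimised saddle point has C1-C9 at 1.80 Å and C5-C3 at 1.66 Å and C1-C3 at 1.73 Å and C5-C9 at 1.73 Å at the transition state. For the formyl side, the forecast of 2.08 Å for C1-C3 came out 0.35 Å too long. The forecast of 2.14 Å for C5-C9 came out 0.41 Å too long.

That leaves the position of the saddle point. A word on terms: by bond order is meant the Wiberg bond order in the IAO basis, by charge the IAO charge, at B3LYP-D3(BJ)/def2-SVP. On that scale, the four forming and breaking bonds have made 50% of their change in bond order on average at the transition state, and this is a central transition state.

The answer: a barrier of 97.3 kcal/mol in electronic energy above the minimum at the reactant end of the path at M06-2X/def2-TZVP//B3LYP-D3(BJ)/def2-SVP in the gas phase; a central transition state.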